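`[H]/[O+:3]=[C-:7]/C(N)(N)NC.[H][H]`

Let us start with the ring in which the bonds change: at the saddle point the reacting atoms C7, Ha and Hb make a ring of three atoms. We draw the two molecules next to it. One is `[H]/[O+:3]=[C-:7]/C(N)(N)NC`, where C7 carries a formal negative charge and is drawn with a double bond to O3, which carries the formal positive charge and a hydrogen. On its other side C7 is joined to a carbon that bears two amino groups and a methylamino group. The other molecule is dihydrogen, `[H][H]`. The product is `CNC(N)(N)[CH2:7][OH:3]`.

Now we read off what has to happen. C7-Ha forms. C7-Hb forms as well. Ha-Hb breaks. C7-O3 drops to a single bond, and the formal charges on C7 and O3 are gone in the product, where C7 is a methylene carbon next to a hydroxyl group. Both hydrogen atoms of the one molecule end up on the same carbon, so every bond that forms or breaks is written inside that small triangle.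

The saddle point and the minima on both sides of it are optimised at B3LYP-D3(BJ)/def2-SVP, and every other level we write on the board is a single point on those geometries. What do we want to know? How high is the climb to this saddle point? How does the number move when we change the level? And what does the dispersion term do to it?

For the bookkeeping, what follows is electronic energy at B3LYP-D3(BJ)/def2-SVP in the gas phase wherever nothing else is named, with each barrier counted from the separated molecules. For this insertion the calculation gives a barrier of 15.4 kcal/mol in electronic energy above the separated molecules at B3LYP-D3(BJ)/def2-SVP in the gas phase. We go down the board one line at a time. On the second line the calculation gives a barrier of 17.6 kcal/mol in electronic energy above the separated molecules at B3LYP/def2-SVP//B3LYP-D3(BJ)/def2-SVP in the gas phase. Next on the board, the calculation gives a barrier of 20.4 kcal/mol in electronic energy above the separated molecules at M06-2X/def2-TZVP//B3LYP-D3(BJ)/def2-SVP in the gas phase. On the line after that, the calculation gives a barrier of 20.0 kcal/mol in electronic energy above the separated molecules at ωB97M-V/def2-TZVP//B3LYP-D3(BJ)/def2-SVP in the gas phase.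

Now we come to the shifts, in the same order. According to the calculation, at B3LYP-D3(BJ)/def2-SVP, in electronic energy, the D3(BJ) dispersion term lowers the barrier, counted from the separated molecules, by 2.2 kcal/mol. Going on along the board, the calculation finds that in electronic energy in the gas phase, the change from B3LYP-D3(BJ)/def2-SVP to M06-2X/def2-TZVP//B3LYP-D3(BJ)/def2-SVP raises the barrier, counted from the separated molecules, by 5.0 kcal/mol. And for the final entry the calculation finds that in electronic energy in the gas phase, the change from B3LYP-D3(BJ)/def2-SVP to ωB97M-V/def2-TZVP//B3LYP-D3(BJ)/def2-SVP raises the barrier, counted from the separated molecules, by 4.7 kcal/mol.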